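The phenyl member: `O=c1o[cH:2][cH:4][c:5](-c2ccccc2)[cH:7]1.C[C:6]#[CH:8]>>C[C:6]1=[CH:8][C@H:2]2OC(=O)[C@@H:7]1[C:5](c1ccccc1)=[CH:4]2`. The methoxy member: `CO[c:5]1[cH:4][cH:2]oc(=O)[cH:7]1.C[C:6]#[CH:8]>>CO[C:5]1=[CH:4][C@H:2]2OC(=O)[C@@H:7]1[C:6](C)=[CH:8]2`. The two reactions shown share their class: either one, taken from left to right as drawn, is a Diels-Alder reaction of a 2-pyrone with an alkyne.

One swap separates the two: the phenyl member has a phenyl group on C5, and the methoxy member has a methoxy group there, bound through its oxygen. On the left-hand side of each stand two separate molecules, the substituted pyrone and propyne. The pyrone is a six-membered ring of five carbons and one oxygen, with a carbonyl group on a carbon next to that oxygen. Going round the ring from the oxygen: C2, C4, C5, C7, then the carbonyl carbon. In propyne, C6 bears the methyl group and C8 the hydrogen. The right-hand side of each is one bicyclic lactone. Its bridgeheads are C2 and C7, joined by three bridges: C8 and C6; C4 and C5; the ring oxygen and the carbonyl carbon.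

The bond changes are the same in both members. Two bonds form, C7-C6 and C2-C8, and no link between two atoms is lost. C6-C8 drops from a triple to a double bond, C4-C2 drops to a single bond, C7-C5 drops to a single bond, and C5-C4 rises to a double bond.

Neither new bond ends on C5, yet the group stands on an atom whose two ring bonds, C7-C5 and C5-C4, change order. On the left-hand side, C5 is next to C7, which takes the new bond to C6, and two bonds from C2 by way of C4. On the right-hand side, C5 is the bridge atom bonded to bridgehead C7.

Gas phase and electronic energy are common to the four reaction energies; either member's reaction energy is a difference between the separate, relaxed molecules of the two sides: right-hand side less left-hand side; which member has the lower, that is the more negative, reaction energy is said only for differences above 1.0 kcal/mol; at neither level is a structure relaxed again: reactants and products stand as optimised at B3LYP-D3(BJ)/def2-SVP.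

At M06-2X/def2-TZVP the phenyl member shows a reaction energy of -34.1 kcal/mol, the methoxy member one of -30.6 kcal/mol: the phenyl member is lower in reaction energy by 3.5 kcal/mol.

At ωB97M-V/def2-TZVP, -39.0 kcal/mol is computed as the reaction energy of the phenyl member, -35.4 kcal/mol as that of the methoxy member; the difference comes to 3.6 kcal/mol, and the lower value belongs to the phenyl member.

Run the methoxy member's reaction forwards and the phenyl member's backwards, on paper: the energy of that exchange is the methoxy member's reaction energy less the phenyl member's.

The step from M06-2X/def2-TZVP to ωB97M-V/def2-TZVP changes the reaction energy of the phenyl member by -4.9 kcal/mol and that of the methoxy member by -4.8 kcal/mol; with its sign, the difference is +3.5 kcal/mol before and +3.6 kcal/mol after the change, 0.1 kcal/mol apart.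

In this class, where 533 pairs of 315 reactions are counted, one reaction energy shifts by 4.8 kcal/mol and a pair's difference by 0.5 kcal/mol (median sizes); in eight pairs out of ten the difference changes by 0.8 kcal/mol at most; of 421 pairs with a lower member at M06-2X/def2-TZVP, that member is still the lower at ωB97M-V/def2-TZVP in 389, the other one in none, and the call is too close in 32; that count includes this pair.

For one more pair from the class, carry the difference at M06-2X/def2-TZVP over unchanged; eight times out of ten the difference at ωB97M-V/def2-TZVP lies within 0.8 kcal/mol of that; in 389 of the 421 ranked pairs the lower member stays the same; single reaction energies are shifted at least twice as much, 4.8 kcal/mol against 0.5 kcal/mol in the median; whether either level is right in itself, these counts do not say.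

Carried over unchanged, this pair's difference would be off by 0.1 kcal/mol, within the 0.8 kcal/mol allowed; the ranking is the same both times: the phenyl member lies lower at M06-2X/def2-TZVP and at ωB97M-V/def2-TZVP.

How often such an estimate holds was counted on some computed cases of the class; for further cases it may hold less often.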